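`CCO[C:7](C)=[CH2:3].C[C:6](=[O:1])[O:10][OH:4]>>CCO[C@:7]1(C)[CH2:3][O:4]1.C[C:6]([OH:1])=[O:10]`

`CC(C)[C:7](C)=[CH2:3].C[C:6](=[O:1])[O:10][OH:4]>>CC(C)[C@@:7]1(C)[CH2:3][O:4]1.C[C:6]([OH:1])=[O:10]`

One class holds both reactions shown: taken from left to right as drawn, either one is an epoxidation of an alkene by a peracid (the Prilezhaev reaction).

A single group on C7 separates the two structures: an ethoxy group in the ethoxy member, an isopropyl group in the isopropyl member. The left-hand side of each reaction holds two molecules. One is an alkene, in which the methylene carbon C3 is doubly bonded to C7, and C7 also bears a methyl group and the group that varies. The other is peracetic acid, in which C6 carries the doubly bonded O1 and the chain of O10, O4 and H4. The right-hand side holds an epoxide, a three-membered ring of C3, C7 and O4, and acetic acid. Three bonds are new in both reactions: C3-O4 and C7-O4, which close the ring, and H4-O1. Two are gone: O4-H4 and O4-O10. C3-C7 drops to a single bond, O10-C6 rises to a double bond, and C6-O1 drops to a single bond. The changed group stands directly on C7, an atom whose bonds change: on an alkene carbon on the left-hand side, on a ring carbon on the right-hand side. The ethoxy group is attached through its oxygen atom, the isopropyl group through its central carbon.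

At neither level is a structure relaxed again: reactants and products stand as optimised at B3LYP-D3(BJ)/def2-SVP; both reaction energies are defined alike: the difference between the separate, relaxed molecules of the two sides, with the left-hand side subtracted; the reaction energies compared are electronic ones, for the gas phase; a difference of 1.0 kcal/mol or less is too close to call; above that, the lower reaction energy is the more negative or less positive one. At B3LYP/def2-SVP, -46.9 kcal/mol is computed as the reaction energy of the ethoxy member, -50.2 kcal/mol as that of the isopropyl member; the two differ by 3.3 kcal/mol, with the isopropyl member the lower. At B3LYP-D3(BJ)/def2-SVP the ethoxy member shows a reaction energy of -46.9 kcal/mol, the isopropyl member one of -50.2 kcal/mol; the two differ by 3.3 kcal/mol, with the isopropyl member the lower. Run the isopropyl member's reaction forwards and the ethoxy member's backwards, on paper: the energy of that exchange is the isopropyl member's reaction energy less the ethoxy member's. The ethoxy member's reaction energy shifts by 0.0 kcal/mol between B3LYP/def2-SVP and B3LYP-D3(BJ)/def2-SVP; the isopropyl member's shifts by 0.0 kcal/mol; the difference is -3.3 kcal/mol both times: unchanged to the tenth. For this class the count runs over 570 pairs, which draw on 412 reactions: 0.1 kcal/mol is the median size of a difference's change, 0.1 kcal/mol that of a reaction energy's shift; in eight pairs out of ten the change is 0.2 kcal/mol or less; a lower member is named at B3LYP/def2-SVP in 315 pairs; at B3LYP-D3(BJ)/def2-SVP that member stays lower in 309, gives way in none, and the call is too close in 6; this pair is part of that count. For one more pair from the class, the difference at B3LYP/def2-SVP is kept as the estimate at B3LYP-D3(BJ)/def2-SVP, with 0.2 kcal/mol either way covering eight cases out of ten; the lower member stays the lower in 309 of 315 pairs that can be ranked; in this class one reaction energy alone shifts no more than a difference changes: 0.1 kcal/mol against 0.1 kcal/mol in the median; whether either level is right in itself, these counts do not say. In this pair the difference is the same to the tenth at both settings, within the rule's 0.2 kcal/mol; at B3LYP/def2-SVP as at B3LYP-D3(BJ)/def2-SVP, the lower reaction energy belongs to the isopropyl member.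

How often such an estimate holds was counted on some computed cases of the class; for further cases it may hold less often.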